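Let me work through this one step by step. I take the reaction as drawn, `C[CH:5]=[N+:4]=[N-:1].C1CC1[C:3]#[CH:8]>>C[C@H:5]1[N:4]=[N:1][CH:8]=[C:3]1C1CC1`, and I begin with the bonds: C5-C3 forms and N1-C8 forms. Nothing in the drawing breaks outright. C5-N4 drops to a single bond, and the triple bond C3-C8 becomes a double bond. C5 carries the methyl group and C3 the cyclopropyl ring. C5-C3 therefore joins the two carbons that bear the substituents. The step drawn here, read from left to right, is a 1,3-dipolar cycloaddition of a diazo compound to an alkyne. At the saddle point, C5, N4, N1, C8 and C3 form a ring of five atoms.

I fix the structures now. The saddle point and the minima on both sides were optimised at B3LYP-D3(BJ)/def2-SVP, and every other level is a single point on those geometries. What number does each level put on this barrier? And how far from the number of the geometry's own level does each one stand?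

Unless something else is named, barriers are counted from the separated molecules and given in electronic energy, in the gas phase, at B3LYP-D3(BJ)/def2-SVP. I begin where the geometries were made, and the calculation gives a 12.6 kcal/mol barrier above the separated molecules, in electronic energy at B3LYP-D3(BJ)/def2-SVP in the gas phase. I commit to an order by name, one functional after another, one basis set after another. The first single point brings a 14.7 kcal/mol barrier above the separated molecules, in electronic energy at B3LYP-D3(BJ)/def2-TZVP//B3LYP-D3(BJ)/def2-SVP in the gas phase. Next I write down a 14.1 kcal/mol barrier above the separated molecules, in electronic energy at M06-2X/6-31G(d)//B3LYP-D3(BJ)/def2-SVP in the gas phase. Its partner with the other basis set comes out at a 17.0 kcal/mol barrier above the separated molecules, in electronic energy at M06-2X/def2-TZVP//B3LYP-D3(BJ)/def2-SVP in the gas phase. Then I note an 11.9 kcal/mol barrier above the separated molecules, in electronic energy at PBE0-D3(BJ)/def2-SVP//B3LYP-D3(BJ)/def2-SVP in the gas phase. My last barrier is a 15.1 kcal/mol barrier above the separated molecules, in electronic energy at ωB97X-D/def2-SVP//B3LYP-D3(BJ)/def2-SVP in the gas phase.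

Now the other end of the step, the product `C[C@H]1N=NC=C1C1CC1`. What does each level say there? I start again at the top of my order, with a reaction energy of -55.7 kcal/mol between the separate, relaxed molecules of the two sides, in electronic energy at B3LYP-D3(BJ)/def2-SVP in the gas phase. Then I have a reaction energy of -50.9 kcal/mol between the separate, relaxed molecules of the two sides, in electronic energy at B3LYP-D3(BJ)/def2-TZVP//B3LYP-D3(BJ)/def2-SVP in the gas phase. The third entry is a reaction energy of -61.3 kcal/mol between the separate, relaxed molecules of the two sides, in electronic energy at M06-2X/6-31G(d)//B3LYP-D3(BJ)/def2-SVP in the gas phase. The fourth is a reaction energy of -53.6 kcal/mol between the separate, relaxed molecules of the two sides, in electronic energy at M06-2X/def2-TZVP//B3LYP-D3(BJ)/def2-SVP in the gas phase. The fifth is a reaction energy of -64.4 kcal/mol between the separate, relaxed molecules of the two sides, in electronic energy at PBE0-D3(BJ)/def2-SVP//B3LYP-D3(BJ)/def2-SVP in the gas phase. I close the list with a reaction energy of -61.9 kcal/mol between the separate, relaxed molecules of the two sides, in electronic energy at ωB97X-D/def2-SVP//B3LYP-D3(BJ)/def2-SVP in the gas phase.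

Back to the saddle point, and to the second question, in the order I chose. For the opening pair, in electronic energy in the gas phase, the change from B3LYP-D3(BJ)/def2-SVP to B3LYP-D3(BJ)/def2-TZVP//B3LYP-D3(BJ)/def2-SVP raises the barrier, counted from the separated molecules, by 2.1 kcal/mol. On to the next level: in electronic energy in the gas phase, the change from B3LYP-D3(BJ)/def2-SVP to M06-2X/6-31G(d)//B3LYP-D3(BJ)/def2-SVP raises the barrier, counted from the separated molecules, by 1.5 kcal/mol. With its partner, in electronic energy in the gas phase, the change from B3LYP-D3(BJ)/def2-SVP to M06-2X/def2-TZVP//B3LYP-D3(BJ)/def2-SVP raises the barrier, counted from the separated molecules, by 4.4 kcal/mol. I take the next name on my list, and in electronic energy in the gas phase, the change from B3LYP-D3(BJ)/def2-SVP to PBE0-D3(BJ)/def2-SVP//B3LYP-D3(BJ)/def2-SVP moves the barrier, counted from the separated molecules, by 0.7 kcal/mol: the two values count as about the same. For the final level, in electronic energy in the gas phase, the change from B3LYP-D3(BJ)/def2-SVP to ωB97X-D/def2-SVP//B3LYP-D3(BJ)/def2-SVP raises the barrier, counted from the separated molecules, by 2.5 kcal/mol.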